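The bonds to be made and broken are read from the drawing `[H]/N=[C:8](\N)[N:7]=[C:5](N)[NH2:6]>>N[C:5]#[N:7].N=[C:8](N)[NH2:6]`: C8-N6 has to be made, while C8-N7 and C5-N6 have to be broken. In this step, as in every member of its class, a carbon-nitrogen bond forms, two carbon-nitrogen bonds break and a carbon-nitrogen double bond becomes a triple bond; the members are steps that start from one molecule, all from a public data set and recomputed here. The sorting looks at the changing bonds and at which of them share an atom, at nothing beyond in the molecule; the members hold up to 9 non-hydrogen atoms. The reactant `[H]/N=[C:8](\N)[N:7]=[C:5](N)[NH2:6]` is an open, uncharged chain, a tautomer of biguanide, in which N7 links the two carbons and bears no hydrogen. C8 is singly bonded to N7 and bears an imine nitrogen with its one hydrogen and an amino group. C5 is doubly bonded to N7 and bears two amino groups, and N6 is one of these, with its two hydrogens. Each of the two carbons carries three nitrogens, with N7 common to both. N6 is the atom that changes partner, from C5 to C8. At the saddle point C5, N6, C8 and N7, the reacting atoms, form a ring of four atoms. The products are two separate uncharged molecules: cyanamide `[N:7]#[C:5]N`, in which C5-N7 rises to a triple bond and C5 bears one amino group, and guanidine `N=[C:8](N)[NH2:6]`, in which the new C8-N6 bond gives C8 its third nitrogen. Both barriers are electronic energies in the gas phase, counted from the minimum at the reactant end of the path, on geometries from B3LYP-D3(BJ)/def2-SVP. This step's barrier reads 83.2 kcal/mol at M06-2X/def2-TZVP and 82.3 kcal/mol at ωB97M-V/def2-TZVP, a move by -0.9 kcal/mol. Eight of ten of the 36 steps of its class computed alike show a move between -2.0 kcal/mol and -0.4 kcal/mol, with a median of -1.3 kcal/mol: this step lies inside that span. In eight of ten or more of these steps the class's median, added to the barrier at M06-2X/def2-TZVP, gave the barrier at ωB97M-V/def2-TZVP to within 0.9 kcal/mol: on a next step of the class computed alike allow for that much. If nothing is added, this step's barrier at M06-2X/def2-TZVP is 0.9 kcal/mol off the one at ωB97M-V/def2-TZVP; the class's median added gives a sum of 81.9 kcal/mol, 0.4 kcal/mol away: within the allowance. The 36 steps counted include this step.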